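`FC(F)[C:10]([CH:3]=[C:7]=[O:9])=[O:4].FC(F)(F)[CH:5]=[O:6]>>FC(F)[C:10]1=[CH:3][C:7](=[O:9])[O:6][C@@H:5](C(F)(F)F)[O:4]1`

`FC(F)[C:10]([CH:3]=[C:7]=[O:9])=[O:4].[CH2:5]=[O:6]>>FC(F)[C:10]1=[CH:3][C:7](=[O:9])[O:6][CH2:5][O:4]1`

The pair shown is made of two reactions of a single class: from left to right as drawn, a [4+2] cycloaddition of an alpha-oxoketene with a carbonyl compound to a 1,3-dioxin-4-one each time.

The trifluoromethyl member and the hydrogen member share one molecule on the left-hand side, the alpha-oxoketene. In it C10 carries a difluoromethyl group and a double bond to O4, and C3 links C10 to C7, with double bonds C3-C7 and O9-C7. Beside it stands a carbonyl compound, with C5 as its carbonyl carbon and O6 as its oxygen. The right-hand side of each reaction is one molecule with a six-membered ring. The ring runs through O4, C5, O6, C7, C3 and C10. In both members, O4-C5 and C7-O6 are the new bonds on that side. No bond is lost outright: O4-C10, C3-C7 and C5-O6 each drop to a single bond, and C10-C3 rises to a double bond. The one group changed is a substituent on C5: a trifluoromethyl group in the trifluoromethyl member, a hydrogen atom in the hydrogen member. On the left-hand side it sits on C5, the carbonyl carbon, an atom whose bonds change. On the right-hand side it sits on that same atom, now the ring carbon between O4 and O6.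

Right-hand side less left-hand side, taken between the separate, relaxed molecules of the two sides: that is either member's reaction energy; structures are not part of the comparison: reactants and products are those optimised at B3LYP-D3(BJ)/def2-SVP for both levels; the reaction energies compared are electronic ones, for the gas phase; two reaction energies within 1.0 kcal/mol of each other are too close to call; otherwise the more negative one is named as the lower.

Taken at M06-2X/def2-TZVP, the reaction energy is -34.3 kcal/mol in the trifluoromethyl member's case and -36.6 kcal/mol in the hydrogen member's; the hydrogen member's reaction energy is the lower of the two, by 2.3 kcal/mol.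

The trifluoromethyl member's reaction energy at ωB97M-V/def2-TZVP amounts to -32.1 kcal/mol, the hydrogen member's to -34.1 kcal/mol: a difference of 2.0 kcal/mol, and the hydrogen member lies lower.

The difference, the hydrogen member's reaction energy less the trifluoromethyl member's, is itself a reaction energy: that of a formal exchange, the hydrogen member's reaction run forwards and the trifluoromethyl member's run backwards.

From M06-2X/def2-TZVP to ωB97M-V/def2-TZVP, +2.2 kcal/mol is the shift of the trifluoromethyl member's reaction energy and +2.5 kcal/mol that of the hydrogen member's; with its sign, the difference is -2.3 kcal/mol before and -2.0 kcal/mol after the change, 0.3 kcal/mol apart.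

For 824 pairs from 468 reactions of the class, signs aside, the median is 1.9 kcal/mol for a reaction energy's shift and 0.3 kcal/mol for a difference's change, and 0.5 kcal/mol bounds the change in eight pairs out of ten; a lower member is named at M06-2X/def2-TZVP in 567 pairs; at ωB97M-V/def2-TZVP that member stays lower in 527, gives way in none, and the call is too close in 40; this pair was itself counted.

Looking ahead to the next pair of this class, the difference at M06-2X/def2-TZVP is kept as the estimate at ωB97M-V/def2-TZVP, with 0.5 kcal/mol either way covering eight cases out of ten; the lower member stays the lower in 527 of 567 pairs that can be ranked; single reaction energies are shifted at least twice as much, 1.9 kcal/mol against 0.3 kcal/mol in the median; the counts compare one setting with the other and give no verdict on either level.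

The rule, applied to this pair, misses by 0.3 kcal/mol, within the 0.5 kcal/mol allowed; the hydrogen member stays the lower member, at M06-2X/def2-TZVP and at ωB97M-V/def2-TZVP.

How often such an estimate holds was counted on some computed cases of the class; for further cases it may hold less often.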